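`O=C1CC[N+:2](=[CH2:7])[N-:3]1.CC/[CH:4]=[N:8]/C`

Five atoms make up the ring at the saddle point in which the bonds change, C7, N2, N3, N8 and C4, and the step to keep in view is `O=C1CC[N+:2](=[CH2:7])[N-:3]1.CC/[CH:4]=[N:8]/C>>CC[C@H:4]1[CH2:7][N:2]2CCC(=O)[N:3]2[N:8]1C`. Reading the left side: one partner is a five-membered ring with N2 and N3 bonded to each other, closed through two methylene carbons and a carbonyl carbon. N2 carries the formal plus charge and a double bond to the methylene carbon C7. N3 carries the formal minus charge and is bonded to the carbonyl carbon. The other partner has a carbon-nitrogen double bond, with an ethyl group on C4 and a methyl group on N8. Two bonds form: C7-C4 and N3-N8. C7-N2 drops to a single bond, and C4-N8 drops to a single bond. As drawn, from left to right, this step is a 1,3-dipolar cycloaddition of an azomethine imine to an imine. This way round is one of two ways in which these two partners could add; calculation alone does not settle which way such partners take in an experiment. On the right, the old ring is still there, now sharing N2 and N3 with a new ring of C7, N2, N3, N8 and C4, and both formal charges are gone.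

The endo saddle point and the minima on both sides were optimised at B3LYP-D3(BJ)/def2-SVP, and every other level below is a single point on those structures. Open questions for later me: how high is the climb to the saddle point, how far does that number differ from level to level, and what happens to the reaction energy across the same levels?

Convention for these notes: unless something else is named, an energy here is an electronic energy at B3LYP-D3(BJ)/def2-SVP in the gas phase and a barrier is counted from the separated molecules. Start with the structures' own level. In the calculation, the climb comes out as a barrier of 13.9 kcal/mol at B3LYP-D3(BJ)/def2-SVP in the gas phase, in electronic energy, above the separated molecules. For the whole step it returns a reaction energy of -15.3 kcal/mol at B3LYP-D3(BJ)/def2-SVP in the gas phase, in electronic energy, between the separate, relaxed molecules of the two sides.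

Next stop: with one basis set swapped for another, the single points give a barrier of 13.3 kcal/mol at B3LYP-D3(BJ)/6-31G(d)//B3LYP-D3(BJ)/def2-SVP in the gas phase, in electronic energy, above the separated molecules. Across the step, they give a reaction energy of -13.7 kcal/mol at B3LYP-D3(BJ)/6-31G(d)//B3LYP-D3(BJ)/def2-SVP in the gas phase, in electronic energy, between the separate, relaxed molecules of the two sides. From B3LYP-D3(BJ)/def2-SVP to B3LYP-D3(BJ)/6-31G(d)//B3LYP-D3(BJ)/def2-SVP the barrier, counted from the separated molecules, moves by 0.6 kcal/mol: the two values count as about the same; both barriers are in electronic energy in the gas phase.

Last stop: with one functional swapped for another and the basis set of the optimisation kept, the climb is a barrier of 15.2 kcal/mol at ωB97X-D/def2-SVP//B3LYP-D3(BJ)/def2-SVP in the gas phase, in electronic energy, above the separated molecules. The step as a whole comes to a reaction energy of -24.2 kcal/mol at ωB97X-D/def2-SVP//B3LYP-D3(BJ)/def2-SVP in the gas phase, in electronic energy, between the separate, relaxed molecules of the two sides. From B3LYP-D3(BJ)/def2-SVP to ωB97X-D/def2-SVP//B3LYP-D3(BJ)/def2-SVP the barrier, counted from the separated molecules, rises by 1.3 kcal/mol; both barriers are in electronic energy in the gas phase.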